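For the step `FC(F)[C:2]#[N+:5][S-:8].COC(=O)O[CH:9]=[C:4](C)C>>COC(=O)O[C@H:9]1[S:8][N:5]=[C:2](C(F)F)[C:4]1(C)C`, which bonds change, and how high is its barrier?

Two bonds have to be made, C2-C4 and S8-C9, and no bond breaks outright. C2-N5 is drawn as a triple bond in the reactant and stands as a double bond in the product. C4-C9 drops to a single bond.

The reactant `FC(F)[C:2]#[N+:5][S-:8]` supplies a chain of three atoms, C2, N5 and S8. C2 carries the difluoromethyl group, N5 bears a formal positive charge and S8 bears a formal negative charge. The reactant `COC(=O)O[CH:9]=[C:4](C)C` supplies two atoms, C4 and C9, joined by a double bond. C4 carries two methyl groups. C9 carries one hydrogen and the oxygen of the methyl carbonate group.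

The two ends of the chain meet the two ends of the double bond: C2 meets C4, the carbon with the two methyl groups, and S8 meets C9, the carbon with the oxygen. The opposite pairing, with C2 on C9 and S8 on C4, belongs to a different product, and this step does not make it. Both new bonds belong to the same step.

The product has a five-membered ring. Read round, it runs C9, S8, N5, C2, C4 and back to C9. Every atom of both reactants stays in this product, and nothing leaves. The formal charges are gone as drawn, with S8 neutral and bonded to N5 and C9. C2 now carries the difluoromethyl group, the double bond to N5 and the new bond to C4. C4 has four carbon neighbours and no hydrogen. C9 keeps its hydrogen and its oxygen and is drawn as a stereocentre.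

Energies are electronic, at B3LYP-D3(BJ)/def2-SVP; the barrier is counted from the complex of the two partners; each number in a solvent rests on single points at the gas-phase geometries and is set against the gas phase; 0.5 kcal/mol or less counts as about the same. The calculation gives this step a barrier of 10.3 kcal/mol in the gas phase. The conductor-like model raises the barrier by 1.8 kcal/mol in acetonitrile and raises it by 0.9 kcal/mol in toluene. SMD raises the barrier by 2.3 kcal/mol in acetonitrile and raises it by 1.5 kcal/mol in toluene. The two continuum models part most for toluene: SMD gives a barrier 0.6 kcal/mol higher than the conductor-like model. The charges are IAO charges. The labelled atoms as drawn are C2, N5 and S8 in the sulfur-bearing reactant and C4 and C9 in the other reactant, and at them C2-C4 and S8-C9 form, C2-N5 becomes a double bond and C4-C9 drops to a single bond. The labelled atoms bear 0.14 e more charge, whatever its sign, at the transition state than at the reactant end of the path. Of every 100 steps computed alike whose labelled atoms bear over 0.10 e more charge, signs aside, at the transition state, acetonitrile in the conductor-like model lowers the barrier in 62, leaves it about the same in 21 and raises it in 17: this step is one of the 17 with the higher barrier; in SMD acetonitrile raises this step's barrier.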